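`COC(=O)O[C:5]1=[CH:3][C@H:2](c2ccccc2)[S:4](=O)(=O)[CH2:7]1`

A phenyl group and one hydrogen sit on C2, next to the sulfonyl sulfur S4, in `COC(=O)O[C:5]1=[CH:3][C@H:2](c2ccccc2)[S:4](=O)(=O)[CH2:7]1>>COC(=O)O[C:5](/[CH:3]=[CH:2]/c1ccccc1)=[CH2:7].O=[S:4]=O`; the other carbon on S4, C7, is a methylene group, and a methyl carbonate group, joined through its oxygen, sits on C5. The starting molecule is a five-membered ring of one sulfur and four carbon atoms, with two oxygens on the sulfur. C2 is its one stereocentre and lies between S4 and C3. C3 bears one hydrogen and is double bonded to C5, and C5 is joined to C7, which closes the ring back to S4. In the reaction the sulfur leaves the ring: C2-S4 breaks and C7-S4 breaks in the same step. C3-C5 drops to a single bond, and C2-C3 and C5-C7 each rise to a double bond. The sulfur departs as sulfur dioxide, S4 now bearing its two oxygens and no carbon. The other product is an open chain in which C7 is a terminal methylene group, and C2 and C3 each bear one hydrogen across an (E) double bond.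

For this reaction's class there is a card (a summary in numbers, counted over reactions of one class), made from 36 reactions that we computed ourselves; as drawn, each is a cheletropic loss of sulfur dioxide from a 3-sulfolene to a diene; without exception they start from a 2-methyl-3-sulfolene with a group at position 3, or a 2-phenyl-3-sulfolene with a group at position 3 or 4; where a reaction has more than one path, the card counts the one that forms the new stereogenic double bond in the (E) form. Electronic energies throughout, at ωB97M-V/def2-TZVP//B3LYP-D3(BJ)/def2-SVP in the gas phase; barriers are measured from the minimum at the reactant end of the path. 36.9 kcal/mol is the card's median barrier, and 29.6 kcal/mol to 38.4 kcal/mol holds eight of ten of its barriers. The card checks itself: one member is left out and estimated by the median of the rest, and so each in turn; the mean miss is 2.7 kcal/mol, and 53% of the members are met within two kcal/mol. For this reaction, left out of the count, the card says 36.9 kcal/mol. Computed for this reaction itself, the barrier is 29.2 kcal/mol. The range of eight in ten of the card's barriers has this one under its lower end. The estimate missed by 7.7 kcal/mol, too high; that is larger than the card's mean error of 2.7 kcal/mol. The card tells the two breaking bonds by their length: in each of its reactions the shorter one and the longer one; at the saddle point, for the shorter breaking bond (C7-S4 here) eight of ten of the card's reactions have 2.13 Å to 2.29 Å, the card estimates 2.22 Å, and the calculation gives 2.14 Å; for the longer breaking bond (C2-S4 here) eight of ten of the card's reactions have 2.41 Å to 2.49 Å, the card estimates 2.44 Å, and the calculation gives 2.47 Å.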